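Student: In `C[N-:3][N+:7]#[C:6]C#N.CN(C)[C:9]#[N:8]>>CN(C)[c:9]1[n:3](C)[n:7][c:6](C#N)[n:8]1`, which bonds change, how high is the barrier, and in what sequence do the changes come?

Tutor: Two bonds have to be made, C6-N8 and N3-C9, and none has to break outright. Let us see where those atoms sit, one partner at a time. In `C[N-:3][N+:7]#[C:6]C#N`, N3 carries the methyl group and the formal negative charge, N7 carries the formal positive charge, and C6 carries a cyano group. N7 and C6 are joined by a triple bond. In `CN(C)[C:9]#[N:8]`, C9 carries the dimethylamino group and is joined to N8 by a triple bond. Now read the product, `CN(C)[c:9]1[n:3](C)[n:7][c:6](C#N)[n:8]1`. It has a ring of five atoms, N3, N7, C6, N8 and C9, with the methyl group on N3, the cyano group on C6 and the dimethylamino group on C9. C6-N7 and N8-C9, drawn as triple bonds in the reactants, are ring bonds in the product, and N7-N3 is a ring bond there as well.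

As drawn, from left to right, this step is a 1,3-dipolar cycloaddition of a nitrile imine to a cyano group.

Three things stay open once the structures are read: the height of the barrier, the position of the transition state, and the sequence of the two new bonds. Two conventions come with the numbers: the level is B3LYP-D3(BJ)/def2-SVP in the gas phase, the energies are given in electronic energy and a barrier is counted from the complex of the two partners, unless something else is named, and the bond orders are of Wiberg's kind, in the IAO basis.

How high is the barrier? The calculation gives a barrier that comes to 8.4 kcal/mol above the complex of the two partners, in electronic energy at B3LYP-D3(BJ)/def2-SVP in the gas phase. Right beside it stands a barrier that comes to 8.2 kcal/mol above the complex of the two partners, in electronic energy at ωB97M-V/def2-TZVP//B3LYP-D3(BJ)/def2-SVP in the gas phase.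

Where does the transition state lie on the way? 14% of the stretch of the path in which the bonds change lies before the transition state. Judged by how far the bond changes have come at the transition state, 15% on average (under 40% early, over 60% late), the transition state is early; the per cent of the stretch says where it lies on the way, which is another measure.

Which of the two new bonds has come further at that point? C6-N8 is further along than N3-C9 at the transition state.

Do the two bonds change together or one after the other? Along the path C6-N8 changes before N3-C9. In the calculation, C6-N8 has made half of its change by 26% of the stretch of the path in which the bonds change, and N3-C9 has made half of its change by 76% of that stretch. The path runs in two stages through a single transition state, with no minimum between them.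

Now follow N3 and C9 along the path. In the calculation, 49% of the way along the stretch of the path in which the bonds change, the electronic energy at B3LYP-D3(BJ)/def2-SVP in the gas phase lies 15.7 kcal/mol below the complex of the two partners; C6-N8 measures 1.38 Å (bond order 1.12), N3-C9 measures 2.44 Å (0.24). Stay with N3 and C9. In the calculation, 99% of the way along that stretch, the energy lies at -55.3 kcal/mol; C6-N8 measures 1.36 Å (bond order 1.26), N3-C9 measures 1.52 Å (1.09).

The path goes on beyond the point at 99% of that stretch: the energy there is still 22.5 kcal/mol above the minimum at the product end of the path. The computed step has a reaction energy that comes to -77.8 kcal/mol between the minima at the two ends of the path, in electronic energy at B3LYP-D3(BJ)/def2-SVP in the gas phase.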